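`C[Si](C)(C)[C:4](=[CH2:6])[CH-:3][N+:1](C)=[CH2:9]>>C[Si](C)(C)[C:4]1=[CH:3][N:1](C)[CH2:9][CH2:6]1`

`C[N+:1]([CH-:3][C:4](Cl)=[CH2:6])=[CH2:9]>>C[N:1]1[CH:3]=[C:4](Cl)[CH2:6][CH2:9]1`

Read from left to right, both reactions drawn here are of one class: each is a 1,5-electrocyclisation of a C-vinyl azomethine ylide.

Both reactions share one five-atom chain, C9, N1, C3, C4, C6, in a molecule that carries a formal positive charge on N1 and a formal negative charge on C3. N1 also bears a methyl group and stands double-bonded to the methylene end C9; at the other end of the chain, C4 is double-bonded to the methylene end C6. In both, the two methylene ends join: C9-C6 forms, and this one new bond closes the ring. No bond breaks as drawn. N1-C9 drops to a single bond, C4-C6 drops to a single bond, and C3-C4 rises to a double bond. The one group that is changed stands on C4: the trimethylsilyl member has a trimethylsilyl group there, the chloro member a chlorine atom. C4 is neither end of the new bond; it sits directly next to C6, which is one end of it. Each product is a neutral five-membered ring with one nitrogen. The ring runs N1, C3, C4, C6, C9, with the methyl group on N1 and the changed group on C4, at the ring's double bond to C3.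

No lower barrier is named where the two lie within 1.0 kcal/mol; the numbers compared are barriers at B3LYP-D3(BJ)/def2-SVP in the gas phase; the zero of both barriers is the reactant at its lowest located minimum; the geometries come from B3LYP-D3(BJ)/def2-SVP for both kinds of energy, the harmonic frequencies from the same level; a zero-point-corrected energy holds the electronic energy and the zero-point energy of the harmonic vibrations.

In electronic energy, the trimethylsilyl member has a barrier of 8.2 kcal/mol and the chloro member one of 10.6 kcal/mol, a gap of 2.4 kcal/mol with the trimethylsilyl member as the lower.

The trimethylsilyl member comes to a barrier of 7.9 kcal/mol in the zero-point-corrected energy, the chloro member to one of 10.4 kcal/mol: the two lie 2.5 kcal/mol apart, and the trimethylsilyl member has the lower barrier.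

Going from electronic energy to the zero-point-corrected energy, the barrier of the trimethylsilyl member moves by -0.3 kcal/mol, that of the chloro member by -0.2 kcal/mol: the gap (the chloro member's barrier less the trimethylsilyl member's) goes from +2.4 kcal/mol to +2.5 kcal/mol and so moves by 0.1 kcal/mol.

Across 123 counted pairs of 79 reactions in this class, the median size of a barrier's move is 0.2 kcal/mol, that of a gap's move 0.1 kcal/mol; 0.3 kcal/mol or less is the move of eight gaps in ten; of the 61 pairs whose gap is called in electronic energy, the order in the zero-point-corrected energy is the same in 61, the reverse in none and too close to call in none; the count takes in this pair too.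

As for a further pair of this class, the estimate of the gap in the zero-point-corrected energy is the gap in electronic energy, to within 0.3 kcal/mol in eight cases of ten; against a gap's 0.1 kcal/mol, a barrier's own median move is 0.2 kcal/mol: twice as much or more; the 0.3 kcal/mol comes from the spread of the gaps' moves and says nothing of the error of the harmonic treatment.

For this pair the gap's move is 0.1 kcal/mol: within the 0.3 kcal/mol that covers eight cases of ten; the pair's order holds: the trimethylsilyl member has the lower barrier in electronic energy and in the zero-point-corrected energy.

How often such an estimate holds was counted on some computed cases of the class; for further cases it may hold less often.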